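The forecaster thought first of a methyl group moving from carbon to nitrogen inside one molecule. The reactant is `CC(C)(N)NN=O`, and with labels the whole step is `C[C:3](N)([NH:2][N:8]=O)[CH3:1]>>[H]/[N:2]=[C:3](/C)N.O=[N:8][CH3:1]`. As drawn, C3 carries two methyl groups, an amino group and N2, and N2 is bonded to the nitroso nitrogen N8. Between reactant and products C3-C1 breaks, N2-N8 breaks and C1-N8 forms. The bond C3-N2 rises to a double bond. The four atoms C1, C3, N2 and N8 make up a ring of four at the saddle point, and the products are `[H]/N=C(/C)N` and `CN=O`.

The forecaster reasoned that the amino group and the new double bond to N2 would turn C3 into a well stabilised carbon in the product. It thought that N8 would take up the methyl group readily because of the oxygen next to it. The forecaster argued that a ring of four should give poor overlap for the shifting methyl group, so the barrier should be well above that of a bond rotation or a proton transfer. It reasoned that the stabilised product and a weak nitrogen-nitrogen bond should keep the barrier from being extreme.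

On geometry, the forecaster expected the new bond to the methyl carbon to be long yet clearly bonding at the saddle point, since it pictured methyl transfers as having a nearly flat carbon held at a distance. The nitrogen-nitrogen bond was expected to be visibly stretched but still there, because the forecaster thought that its cleavage would depend on the arriving methyl group. Bond making and bond breaking seemed balanced to the forecaster, so it guessed a central transition state.

Now the calculation, geometry before energy. The saddle point it gives has C1-N8 at 2.14 Å and C3-C1 at 2.24 Å and N2-N8 at 1.74 Å at the transition state. For what lies behind the distances, charges are IAO charges and bond orders are Wiberg bond orders in the IAO basis, at B3LYP-D3(BJ)/def2-SVP on the data set's geometries. At the methyl carbon the calculation gives a bond order of 0.36 for C3-C1 at the transition state and a bond order of 0.39 for C1-N8. On these two bonds, C3-C1 is further along than C1-N8 at the transition state. For the other breaking bond, the bond order of N2-N8 at the transition state, 0.65, is larger than that of C3-C1, 0.36. The bond that becomes the double bond shows a bond order of 1.18 for C3-N2 at the transition state. On how far things have come overall, the three forming and breaking bonds have made 50% of their change in bond order on average.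

Next the height of the step. For the energies, barriers are counted from the reactant as the data set optimised it on its own; unless something else is named they are given in electronic energy, in the gas phase, at B3LYP-D3/TZVP. The energies are the RGD1 data set's own, at B3LYP-D3/TZVP; the set assigned the saddle point to this reaction with a trained classifier and reports no path followed from it at a DFT level; bond orders and charges are ours, at B3LYP-D3(BJ)/def2-SVP on the data set's geometries. The calculation gives a barrier of 68.0 kcal/mol in electronic energy at B3LYP-D3/TZVP in the gas phase (above the reactant as the data set optimised it on its own). Between the two sides it gives a reaction energy of 16.4 kcal/mol in electronic energy at B3LYP-D3/TZVP in the gas phase (between the molecules of the two sides, each as the data set optimised it on its own). For the back reaction that means a 51.6 kcal/mol reverse barrier in electronic energy at B3LYP-D3/TZVP in the gas phase (above the separate products, each as the data set optimised it on its own).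

The guesses can now be taken one by one. On the height, the blind forecast of 45.0 kcal/mol for the barrier in electronic energy at B3LYP-D3/TZVP in the gas phase (above the reactant as the data set optimised it on its own) came out 23.0 kcal/mol too low. On the forming bond, the blind forecast of 2.10 Å for C1-N8 at the transition state came out 0.04 Å too short, which counts as a hit. On the nitrogen-nitrogen bond, the forecast of 1.75 Å for N2-N8 came out 0.01 Å too long, which counts as a hit. On where the saddle point lies, the blind forecast that the transition state would be central holds: the transition state is central.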